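Student: What happens along the path when this nitrile sulfide meets the chlorinated alkyne, and how high is the barrier?

Tutor: Let us begin at the reactant end, with only the two molecules as drawn in front of us: `O=Cc1cccc([C:3]#[N+:2][S-:9])c1.Cl[C:1]#[CH:4]>>O=Cc1cccc(-[c:3]2[n:2][s:9][cH:4][c:1]2Cl)c1`.

As drawn, from left to right, this step is a 1,3-dipolar cycloaddition of a nitrile sulfide to an alkyne.

Read the left-hand partner outward from its benzene ring. One ring carbon carries the aldehyde group, and the carbon meta to it carries C3. C3 is joined by a triple bond to N2, and N2 is joined to S9. N2 bears the positive formal charge and S9 the negative one. The other partner is an alkyne: C1 and C4 share a triple bond, with chlorine on C1 and hydrogen on C4.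

Now cross to the right-hand side of the arrow. The molecule drawn there holds a new five-membered ring, and the formal charges are gone. Walking round that ring, we pass C3, N2, S9, C4 and C1, and then come back to C3. The benzene ring is still attached at C3, the chlorine is still on C1, the hydrogen is still on C4, and the aldehyde group is untouched. Two bonds form, C3-C1 and S9-C4, and these are the two to keep your eye on.

We need to agree on our terms now. What follows is electronic energy at B3LYP-D3(BJ)/def2-SVP in the gas phase wherever nothing else is named, with each barrier counted from the complex of the two partners. Bond orders are Wiberg bond orders in the IAO basis.

With that settled, take your question one part at a time. Where on the path does the transition state lie? In the calculation, the transition state comes at 22% of the stretch of the path in which the bonds change.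

How high is it? The calculation gives a barrier of 15.5 kcal/mol in electronic energy above the complex of the two partners at B3LYP-D3(BJ)/def2-SVP in the gas phase. Beside it stands a barrier of 17.7 kcal/mol in electronic energy above the complex of the two partners at ωB97M-V/def2-TZVP//B3LYP-D3(BJ)/def2-SVP in the gas phase.

And how far have the bond changes come at that transition state? Judged by how far the bond changes have come at the transition state, 19% on average (under 40% early, over 60% late), the transition state is early; the per cent of the stretch says where it lies on the way, which is another measure. The path runs in one stage.

Now look at the atom pairs C3 with C1 and S9 with C4. On the computed path, at 25% of the stretch of the path in which the bonds change the electronic energy at B3LYP-D3(BJ)/def2-SVP in the gas phase is 15.3 kcal/mol above the complex of the two partners, with C3-C1 at 2.33 Å (bond order 0.25), S9-C4 at 2.65 Å (0.29).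

Stay with C3-C1 and S9-C4 for one more look. On the same path, at 76% of that stretch the energy is -39.5 kcal/mol, with C3-C1 at 1.58 Å (bond order 1.03), S9-C4 at 2.19 Å (0.93).

At 76% of that stretch the path is not yet at its end: the energy there lies 38.3 kcal/mol above the minimum at the product end of the path. The calculation gives a reaction energy in electronic energy between the minima at the two ends of the path at B3LYP-D3(BJ)/def2-SVP in the gas phase that comes to -77.8 kcal/mol. With the geometries unchanged, a better level, ωB97M-V/def2-TZVP, gives this step a reaction energy of -86.3 kcal/mol.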